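At first sight the forecaster pictured a terminal triple bond meeting a boron with an empty orbital.

The step as drawn is `CC(C)(c1ccoc1)[C:7]#[CH:1].C[BH:6]C>>CC(C)(c1ccoc1)[C:7](=[CH2:1])[B:6](C)C`. The step drawn here, read from left to right, is a hydroboration of an alkyne by a free monomeric borane, boron and hydrogen adding to one side over four centres. Partner A is `[CH:1]#[C:7]C(C)(C)c1ccoc1`, which bears C1 and C7, and partner B is `C[BH:6]C`, which bears H6 and B6.

What can be read off these structures? C1 is the terminal carbon of the triple bond. Its neighbour C7 is joined to a quaternary carbon that bears two methyl groups and a furan ring. B6 bears two methyl groups and H6. In the product, boron sits on C7 and the former H6 sits on C1. C7-B6 forms, C1-H6 forms and B6-H6 breaks.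

How high should the barrier be? The forecaster judged C7 the harder of the two carbons for boron to reach. It reasoned that the quaternary carbon next door would push against the incoming boron. It expected the two methyl groups on boron to make the approach tighter still. The forecaster concluded that this direction of addition should carry a raised barrier.

Where on the path should the transition state sit? The forecaster reasoned that the step should release a great deal of energy. A weak bond from boron to hydrogen and one pi bond would be traded for strong bonds from carbon to boron and from carbon to hydrogen. The forecaster inferred that the transition state should come early.

What should the bonds at boron look like there? The forecaster expected boron to be close to C7 already, since coordination of boron to carbon would lead the way. C7-B6 should be somewhat longer than the finished bond and clearly forming. B6-H6 should be stretched from its normal value, though only moderately.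

Now the energies. Barriers are counted from the complex of the two partners; unless something else is named they are given in electronic energy with zero-point energy, in the gas phase, at ωB97M-V/def2-TZVP//B3LYP-D3(BJ)/def2-SVP. The saddle point is a true one, with a single imaginary frequency of 236i cm-1. Keeping the structures of the saddle point and of the minima on both sides as B3LYP-D3(BJ)/def2-SVP gave them, the barrier in electronic energy with zero-point energy above the complex of the two partners in the gas phase is 8.9 kcal/mol at B3LYP-D3(BJ)/def2-SVP, 10.0 kcal/mol at M06-2X/6-311+G(d,p), 9.7 kcal/mol at M06-2X/def2-TZVP, 10.2 kcal/mol at ωB97X-D/def2-TZVP and 9.1 kcal/mol at ωB97M-V/def2-TZVP. The blind forecast of 12.0 kcal/mol for the barrier in electronic energy with zero-point energy above the complex of the two partners at ωB97M-V/def2-TZVP//B3LYP-D3(BJ)/def2-SVP in the gas phase lies 2.9 kcal/mol over the calculated value. For the whole step the calculation reports a reaction energy in electronic energy with zero-point energy between the minima at the two ends of the path at ωB97M-V/def2-TZVP//B3LYP-D3(BJ)/def2-SVP in the gas phase that comes to -39.0 kcal/mol.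

What does each partner pay in shape on the way up? The electronic distortion energy of partner B at B3LYP-D3(BJ)/def2-SVP in the gas phase, 17.1 kcal/mol, is larger than that of partner A, 6.6 kcal/mol. Against that cost stands an electronic interaction energy of -21.8 kcal/mol between the two distorted partners at the transition state at B3LYP-D3(BJ)/def2-SVP in the gas phase.

Which pair of frontier orbitals lies closer? The gap from the HOMO of partner A to the LUMO of partner B at B3LYP-D3(BJ)/def2-SVP, 5.6 eV, is smaller than the gap from the HOMO of partner B to the LUMO of partner A at B3LYP-D3(BJ)/def2-SVP, 8.5 eV.

Next comes the geometry of the saddle point, beginning with the bond from boron to the internal carbon. The optimised structure has C7-B6 at 1.91 Å at the transition state, beside C7-B6 at 1.58 Å at the product end of the path. The blind forecast of 1.72 Å for C7-B6 at the transition state is 0.19 Å shorter than the calculated value.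

The bond that boron gives up comes next, with B6-H6 at 1.22 Å at the reactant end of the path, beside B6-H6 at 1.24 Å at the transition state. The forecast of 1.40 Å for B6-H6 is 0.16 Å longer than the calculated value.

The hydrogen's new partner on the terminal carbon completes the set, with C1-H6 at 1.97 Å, beside C1-H6 at 1.09 Å at the product end of the path.

One question remains, the look of the transition state as a whole. The charges are IAO charges and the bond orders are of Wiberg's kind, in the IAO basis, at B3LYP-D3(BJ)/def2-SVP. Boron itself appears as B6 with a charge of 0.22 e at the reactant end of the path, then as B6 with a charge of 0.03 e at the transition state. The saddle point carries C7-B6 with a bond order of 0.44, C1-H6 with a bond order of 0.08 and B6-H6 with a bond order of 0.82. C7-B6 stands at 42% of its change in bond order, and C1-H6 stands at 8% of its change in bond order. B6-H6 stands at 15% of its change in bond order, and on average the three forming and breaking bonds stand at 22% of their change in bond order. The blind forecast that the transition state would be early holds: this is an early transition state.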